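Take this step: `C=C/[CH:9]=[N+:5](/C)[O-:6].CC(C)[C:7]#[C:3]C>>C=C[C@H:9]1[N:5](C)[O:6][C:7](C(C)C)=[C:3]1C`. What sits on the reacting atoms? C9 carries a vinyl group and a hydrogen, N5 carries a methyl group and the formal positive charge, and O6 carries the formal negative charge. On the other partner, you see a methyl group on C3 and an isopropyl group on C7, the two ends of the triple bond. Now read what the drawing demands. C9-C3 and O6-C7 are the new bonds, C9-N5 drops to a single bond, and C3-C7 drops to a double bond. The product ring, as drawn, has five atoms: C9, N5, O6, C7 and C3.

The step drawn here, read from left to right, is a 1,3-dipolar cycloaddition of a nitrone to an alkyne.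

What should you expect before any energy appears? The forecaster reasoned that the bending of the linear alkyne and its contracted orbitals would slow the addition. The forecaster argued that an alkyne with no electron-withdrawing group would find no strong frontier-orbital match with the nitrone. The vinyl group should give up part of its conjugation with the dipole on the way up, and that would cost energy. The isopropyl group beside the forming oxygen-carbon bond should add a further cost. At the far end of the path, the forecaster expected the conversion of two pi bonds into two sigma bonds to release energy. It expected the lost conjugation of the nitrone and the price of the new ring to temper that release.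

So how high is the barrier? The level is ωB97M-V/def2-TZVP//B3LYP-D3(BJ)/def2-SVP in the gas phase, the energies are given in electronic energy and a barrier is counted from the separated molecules, unless something else is named. The addition faces a 15.2 kcal/mol barrier in electronic energy above the separated molecules at ωB97M-V/def2-TZVP//B3LYP-D3(BJ)/def2-SVP in the gas phase. The blind forecast of 21.0 kcal/mol for the barrier in electronic energy above the separated molecules at ωB97M-V/def2-TZVP//B3LYP-D3(BJ)/def2-SVP in the gas phase was 5.8 kcal/mol too high.

What happens if you keep the structures and change the level? Level after level on the same structures (the saddle point and the minima on both sides, from B3LYP-D3(BJ)/def2-SVP), the barrier in electronic energy above the separated molecules in the gas phase reads 11.0 kcal/mol at B3LYP-D3(BJ)/def2-SVP, 10.2 kcal/mol at B3LYP-D3(BJ)/6-31G(d), 13.4 kcal/mol at ωB97X-D/def2-SVP and 15.2 kcal/mol at ωB97M-V/def2-TZVP. Now compare two of these with the geometry's own level. Going from B3LYP-D3(BJ)/def2-SVP to B3LYP-D3(BJ)/6-31G(d)//B3LYP-D3(BJ)/def2-SVP, in electronic energy in the gas phase, moves the barrier, counted from the separated molecules, by 0.8 kcal/mol: the two values count as about the same. Next, going from B3LYP-D3(BJ)/def2-SVP to ωB97X-D/def2-SVP//B3LYP-D3(BJ)/def2-SVP, in electronic energy in the gas phase, raises the barrier, counted from the separated molecules, by 2.4 kcal/mol.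

What does a surrounding continuum do to the same barrier? Going from the gas phase to a conductor-like polarizable continuum model of toluene at B3LYP-D3(BJ)/def2-SVP, in electronic energy, raises the barrier, counted from the separated molecules, by 2.4 kcal/mol, and going from the gas phase to the SMD (solvation model based on density) continuum model of toluene at B3LYP-D3(BJ)/def2-SVP, in electronic energy, raises the barrier, counted from the separated molecules, by 3.3 kcal/mol. Change the surroundings once again: going from the gas phase to a conductor-like polarizable continuum model of acetonitrile at B3LYP-D3(BJ)/def2-SVP, in electronic energy, raises the barrier, counted from the separated molecules, by 4.3 kcal/mol, and going from the gas phase to the SMD (solvation model based on density) continuum model of acetonitrile at B3LYP-D3(BJ)/def2-SVP, in electronic energy, raises the barrier, counted from the separated molecules, by 4.7 kcal/mol.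

Where does the step lead? The path ends at a -37.7 kcal/mol reaction energy in electronic energy between the minima at the two ends of the path at ωB97M-V/def2-TZVP//B3LYP-D3(BJ)/def2-SVP in the gas phase. The geometry's own level gives a -31.8 kcal/mol reaction energy in electronic energy between the minima at the two ends of the path at B3LYP-D3(BJ)/def2-SVP in the gas phase. The step also has a -45.2 kcal/mol reaction energy in electronic energy between the separate, relaxed molecules of the two sides at ωB97M-V/def2-TZVP//B3LYP-D3(BJ)/def2-SVP in the gas phase. The blind forecast of -38.0 kcal/mol for the reaction energy in electronic energy between the separate, relaxed molecules of the two sides at ωB97M-V/def2-TZVP//B3LYP-D3(BJ)/def2-SVP in the gas phase was 7.2 kcal/mol too high.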